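Start with the groups on the reacting atoms in `CC(C)[C:3](=[CH2:5])[CH-:4][N+:6]#[C:7]C>>CC(C)[C:3]1=[CH:4][N:6]=[C:7](C)[CH2:5]1`: an isopropyl group sits on C3, a methyl group sits on C7, C4 carries one hydrogen and C5 carries two. As drawn, from left to right, this step is a 1,5-electrocyclisation of a C-vinyl nitrile ylide. What is the reactant, then? Its backbone is an open chain of five atoms, in the order C5, C3, C4, N6, C7. The methylene end, C5, is doubly bonded to C3, and C3 is singly bonded to C4. C4 bears the formal negative charge and is joined to N6. N6 bears the formal positive charge and is triply bonded to C7, the other end of the chain. Which bond forms? There is one new bond, C7-C5, and it joins the two ends of the chain. Does any bond break? No bond breaks outright: each atom of the chain stays bonded to its neighbours. What happens to the multiple bonds as drawn? C3-C5 drops to a single bond, C4-C3 rises to a double bond, and C7-N6 goes from a triple bond to a double bond. And what is new in the product? A ring of five atoms has closed, with N6 as its one nitrogen, and the formal charges are gone. C5 is now a ring methylene between C3 and C7, C7 bears the methyl group, C3 bears the isopropyl group, and C4 bears its one hydrogen. Electronic energies in the gas phase, barriers from the reactant at its lowest located minimum; both levels on geometries from B3LYP-D3(BJ)/def2-SVP. This step's barrier is 13.9 kcal/mol at B3LYP-D3(BJ)/def2-SVP and 13.1 kcal/mol at B3LYP-D3(BJ)/def2-TZVP: it moves by -0.8 kcal/mol. Over 66 steps of the class, computed alike, that change has a median of -0.7 kcal/mol; its middle eight tenths run from -1.2 kcal/mol to -0.5 kcal/mol: this step lies inside that span. The barrier at B3LYP-D3(BJ)/def2-SVP with the class's median added came within 0.5 kcal/mol of the barrier at B3LYP-D3(BJ)/def2-TZVP in eight of ten or more of these steps: allow for as much on a next step of the class. On this step itself 13.9 kcal/mol with the median added gives 13.2 kcal/mol, 0.1 kcal/mol from the 13.1 kcal/mol at B3LYP-D3(BJ)/def2-TZVP: within that allowance; with nothing added the two barriers lie 0.8 kcal/mol apart; this step is one of the 66 steps counted.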